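`OC(=O)C1c2n([C@@H](c3ccc(cc3)-c3c(cccc3)-c3nnn[nH]3)CC=1)c(CCCC)n[c:8]2[Cl:3].C[NH:5]C`

Two bonds are on our board this morning, C8-N5 and C8-Cl3, and we write out the reaction as drawn: `OC(=O)C1c2n([C@@H](c3ccc(cc3)-c3c(cccc3)-c3nnn[nH]3)CC=1)c(CCCC)n[c:8]2[Cl:3].C[NH:5]C>>C1C=C(c2[c:8](nc(n2[C@H]1c1ccc(-c2ccccc2-c2[nH]nnn2)cc1)CCCC)[NH+:5](C)C)C(O)=O.[Cl-:3]`. C8-N5 forms and C8-Cl3 breaks. The drawing shows an attack by a neutral amine on a chlorine-bearing heteroaryl carbon. In the dimethylamine N5 carries one hydrogen and two methyl groups; in the product N5 keeps all three and bears a positive formal charge, and Cl3 stands alone as an anion. The carboxylic acid group and the rest of the substrate are drawn the same on both sides.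

One saddle point lies between these two sides, and we want its height. Height above what, and in which kind of energy? How many numbers can we honestly write for the one saddle point?

On the board we write the setting: gas-phase electronic energy, with barriers counted from the isolated molecules, unless said otherwise. Both energies and geometries stem from OrbMol v2, which is a neural network potential. The calculation shows a 21.4 kcal/mol barrier in electronic energy above the separated molecules for this saddle point. The barrier belongs to a single starting conformer.

Now we go along the kinds of energy, as far as our calculation reaches, which is free energy. The treatment of low modes after Grimme gives each vibration an entropy between that of a harmonic oscillator and that of a free rotor, closer to the rotor the softer the vibration, while zero-point energy and enthalpy stay harmonic. The barrier measured from the isolated molecules climbs by 13.5 kcal/mol once free energy (298 K and 1 atm, Grimme's treatment of low modes) replaces electronic energy. The board now carries a 34.9 kcal/mol barrier in free energy above the isolated molecules.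

Next question: from where do we count? Two molecules that meet offer us two zeros, the molecules apart and the pair held as one. Counting from the two partners' complex instead of the separated molecules puts 9.8 kcal/mol on the electronic barrier. This second zero gives a 31.2 kcal/mol barrier in electronic energy above the complex of the two partners. In free energy the same saddle point stands with a 32.0 kcal/mol barrier in free energy above the complex of both partners.

And what of the two sides of the step? This step has a -15.2 kcal/mol reaction energy in electronic energy between the minima at either end, the products staying together as an ion pair (from the complex, not from the separate molecules). The potential was trained to match ωB97M-V/def2-TZVPD. To match DFT on steps of this kind, the energy of the saddle point was lowered by three tenths of a kcal/mol.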